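A: In `O=[S:5]1(=O)[CH2:9][CH:6]=[CH:1][C:2](c2cccc(Cl)c2)=[CH:10][CH2:3]1>>O=[S:5]=O.Clc1cccc(/[C:2](=[CH:1]/[CH:6]=[CH2:9])[CH:10]=[CH2:3])c1`, S5 carries two oxygens and stands between two methylene carbons, C9 and C3.

B: And what lies next to those methylenes?

A: C9 is bonded to C6, which is double-bonded to C1. C3 is bonded to C10, which is double-bonded to C2. C2 also carries the chlorophenyl group, and a single bond joins C1 to C2.

B: How large is the ring?

A: The ring as drawn holds seven atoms.

B: Which bonds have to change?

A: C9-S5 breaks and C3-S5 breaks, and S5 departs with both its oxygens as `O=S=O`. C9-C6 rises to a double bond, as do C1-C2 and C10-C3. C6-C1 drops to a single bond, and so does C2-C10. The carbon chain that remains is `C=C/C=C(\C=C)c1cccc(Cl)c1`.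

B: Then let us name the step.

A: The step drawn here, read from left to right, is a cheletropic loss of sulfur dioxide from a 2,7-dihydrothiepine 1,1-dioxide to a hexa-1,3,5-triene whose middle double bond is cis along the chain.

B: That leaves the open questions. How high is the saddle point? From where is it counted? And what becomes of the number at another level?

A: For the count, the level is ωB97M-V/def2-TZVP//B3LYP-D3(BJ)/def2-SVP in the gas phase and the energies are given in electronic energy, unless something else is named; a barrier is counted from the reactant at its lowest located minimum.

B: And the height of this saddle point?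

A: The calculation finds a barrier of 37.3 kcal/mol in electronic energy above the reactant at its lowest located minimum at ωB97M-V/def2-TZVP//B3LYP-D3(BJ)/def2-SVP in the gas phase.

B: Only one molecule enters, so there are no separated partners to count from. What about the minimum at the reactant end of the path?

A: That starting point carries a barrier of 37.3 kcal/mol in electronic energy above the minimum at the reactant end of the path at ωB97M-V/def2-TZVP//B3LYP-D3(BJ)/def2-SVP in the gas phase.

B: Now keep the geometries and change the level. What comes out?

A: With the saddle point and the minima on both sides kept as optimised at B3LYP-D3(BJ)/def2-SVP, the barrier in electronic energy above the reactant at its lowest located minimum in the gas phase comes to 20.1 kcal/mol at B3LYP-D3(BJ)/def2-SVP, 20.8 kcal/mol at B3LYP/6-31G(d), 22.4 kcal/mol at B3LYP-D3(BJ)/6-31G(d), 34.0 kcal/mol at PBE0-D3(BJ)/def2-TZVP and 37.3 kcal/mol at ωB97M-V/def2-TZVP.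

B: Set each against the level of the geometries, beginning with the plain hybrid on the split-valence basis.

A: In electronic energy in the gas phase, the change from B3LYP-D3(BJ)/def2-SVP to B3LYP/6-31G(d)//B3LYP-D3(BJ)/def2-SVP moves the barrier, counted from the reactant at its lowest located minimum, by 0.7 kcal/mol, which counts as about the same.

B: And the same basis with the dispersion correction switched on?

A: In electronic energy in the gas phase, the change from B3LYP-D3(BJ)/def2-SVP to B3LYP-D3(BJ)/6-31G(d)//B3LYP-D3(BJ)/def2-SVP raises the barrier, counted from the reactant at its lowest located minimum, by 2.3 kcal/mol.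

B: What about the other functional on the triple-zeta basis?

A: In electronic energy in the gas phase, the change from B3LYP-D3(BJ)/def2-SVP to PBE0-D3(BJ)/def2-TZVP//B3LYP-D3(BJ)/def2-SVP raises the barrier, counted from the reactant at its lowest located minimum, by 13.9 kcal/mol.

B: Where does the step lead?

A: The path shows a 12.9 kcal/mol reaction energy in electronic energy between the minima at the two ends of the path at B3LYP-D3(BJ)/def2-SVP in the gas phase. It also shows a 23.7 kcal/mol reaction energy in electronic energy between the minima at the two ends of the path at ωB97M-V/def2-TZVP//B3LYP-D3(BJ)/def2-SVP in the gas phase.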